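Take the reaction as drawn, and look at which groups sit at the labelled atoms: `O=c1o[cH:3][cH:8][cH:7][c:9]1F.FC(F)[C:6]#[CH:2]>>O=C1O[C@@H:3]2[CH:8]=[CH:7][C@@:9]1(F)[C:6](C(F)F)=[CH:2]2`. The step drawn here, read from left to right, is a Diels-Alder reaction of a 2-pyrone with an alkyne.

What do you see on the left? One molecule is a six-membered ring of five carbons and one oxygen, with a carbonyl group on one of those carbons. C3 is bonded to the ring oxygen and carries a hydrogen. C9 carries a fluorine atom and stands next to the carbonyl carbon. Between them lie C8 and C7, each with a hydrogen. And the partner? It is a small alkyne with the triple bond C6-C2: C6 bears a difluoromethyl group, and C2 bears a hydrogen.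

What is new on the right? C9-C6 forms, and C3-C2 forms. Which bonds are gone? In the drawing, no bond between two atoms disappears. C9-C7 drops to a single bond, C8-C3 drops to a single bond, and C7-C8 rises to a double bond. C6-C2, triple on the left, is a double bond on the right. What is the product, then? It is one bridged molecule, with C3 and C9 as bridgeheads joined by three bridges of two atoms each: C8 and C7, C2 and C6, and the ring oxygen and the carbonyl carbon.

All energies are electronic energies in the gas phase; the two levels differ in how the energy is computed, not in the structures: the geometries are those of B3LYP-D3(BJ)/def2-SVP; by reaction energy is meant the difference between the separate, relaxed molecules of the two sides. At B3LYP-D3(BJ)/def2-SVP this step's reaction energy is -42.2 kcal/mol; at ωB97M-V/def2-TZVP it is -43.9 kcal/mol; that is a shift of -1.7 kcal/mol. Over 389 counted steps of this class, the shift has its median at -2.1 kcal/mol; -3.2 kcal/mol to -1.2 kcal/mol holds eight of ten; this step is among those counted and lies inside that span. For a further step of this class, the reaction energy at ωB97M-V/def2-TZVP is estimated as the one at B3LYP-D3(BJ)/def2-SVP less 2.1 kcal/mol, give or take 1.1 kcal/mol, that span's farthest reach from its median; that margin is on the change of level alone. Applied to this step, the rule turns -42.2 kcal/mol into -44.3 kcal/mol (less 2.1 kcal/mol); the calculation at ωB97M-V/def2-TZVP has -43.9 kcal/mol; the difference, 0.4 kcal/mol, is inside the margin.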